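`O=[C:9]=[CH:6]Cl.C[CH:5]=[O:4]>>C[C@@H:5]1[C@H:6](Cl)[C:9](=O)[O:4]1`

`O=[C:9]=[CH:6]F.C[CH:5]=[O:4]>>C[C@H:5]1[C@@H:6](F)[C:9](=O)[O:4]1`

The two reactions drawn here belong to one class: read from left to right, each is a [2+2] cycloaddition of a ketene with a carbonyl compound to a beta-lactone.

Both the chloro member and the fluoro member start from acetaldehyde, in which C5 carries a methyl group and a hydrogen atom and is double-bonded to O4. The second reactant in each is a ketene: C9 is double-bonded to its own oxygen atom and to C6, and C6 carries one hydrogen atom and one halogen atom. In both members, two bonds form, C6-C5 and C9-O4. C6-C9 drops to a single bond, and C5-O4 drops to a single bond. The one group that is changed is the halogen on C6, chlorine in the chloro member and fluorine in the fluoro member. It sits directly on C6, an atom that gains a bond. Each product has a four-membered lactone ring. Its ring atoms are O4, C5, C6 and C9; C9 carries the carbonyl oxygen, C5 the methyl group and C6 the halogen.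

Gaps of 1.0 kcal/mol or less are left uncalled; the geometries come from B3LYP-D3(BJ)/def2-SVP for both levels; the zero of both barriers is the separated molecules; the kind of energy and the medium stay the same throughout: electronic energy, in the gas phase.

For the chloro member the barrier at B3LYP/def2-SVP is 18.9 kcal/mol, for the fluoro member it is 13.4 kcal/mol; between the two lies a gap of 5.5 kcal/mol, the fluoro member being the lower.

The barriers at B3LYP-D3(BJ)/def2-SVP are 14.2 kcal/mol for the chloro member and 9.1 kcal/mol for the fluoro member; the fluoro member's is the lower by 5.1 kcal/mol.

Between B3LYP/def2-SVP and B3LYP-D3(BJ)/def2-SVP the two barriers move by -4.7 kcal/mol (the chloro member) and -4.3 kcal/mol (the fluoro member); with its sign, as the fluoro member's barrier less the chloro member's, the gap reads -5.5 kcal/mol and then -5.1 kcal/mol: a move of 0.4 kcal/mol.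

Over 461 counted pairs, made of 357 reactions of this class, the sizes of the moves have these medians: 5.6 kcal/mol for a barrier, 0.7 kcal/mol for a gap; for eight of ten gaps the move is 1.4 kcal/mol or less; the order that is called at B3LYP/def2-SVP, in 356 pairs, stands at B3LYP-D3(BJ)/def2-SVP in 318, is turned round in 1 and is too close to call in 37; this pair is one of those counted.

For a further pair of this class, the gap at B3LYP-D3(BJ)/def2-SVP is estimated as the gap at B3LYP/def2-SVP, plus or minus 1.4 kcal/mol in eight cases of ten; against a gap's 0.7 kcal/mol, a barrier's own median move is 5.6 kcal/mol: twice as much or more; the 1.4 kcal/mol comes from the spread of the gaps' moves and holds nothing of the error of either level.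

The gap of this pair moves by 0.4 kcal/mol, which lies within the 1.4 kcal/mol of eight in ten; the pair's order holds: the fluoro member has the lower barrier at B3LYP/def2-SVP and at B3LYP-D3(BJ)/def2-SVP.

How often such an estimate holds was counted on some computed cases of the class; for further cases it may hold less often.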